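Which bonds change in `C[c:3]1[n:8][n:2](-c2cccc(-c3ncco3)c2)[c:5](=O)[o:6]1>>C[C:3]#[N+:8][N-:2]c1cccc(-c2ncco2)c1.O=[C:5]=[O:6]`, what stands on each side, and what margin belongs on a further step of its class?

C3-O6 and N2-C5 have to break, and no bond forms between atoms that are apart on the reactant side. As drawn, from left to right, this step is a loss of carbon dioxide from a 1,3,4-oxadiazol-2(3H)-one to a nitrile imine.

The reactant `C[c:3]1[n:8][n:2](-c2cccc(-c3ncco3)c2)[c:5](=O)[o:6]1` is built on a five-membered ring of two nitrogens, two carbons and one oxygen. Within that ring, O6 joins C3 to C5, and N8 joins C3 to N2. C3 carries a methyl group and is drawn with a double bond to N8. N2 carries a benzene ring, and the meta position of that benzene ring holds an oxazole ring, bound through the carbon that lies between its nitrogen and its oxygen. C5 carries the carbonyl oxygen.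

With C3-O6 and N2-C5 gone, the ring is open and the atoms are shared between two molecules. The nitrile imine `C[C:3]#[N+:8][N-:2]c1cccc(-c2ncco2)c1` is a chain that runs from the methyl group through C3 and N8 to N2. In it, C3-N8 is a triple bond, N8 bears a formal positive charge and N2 bears a formal negative charge. N2 has N8 and the benzene ring as its two partners. The other product, `O=[C:5]=[O:6]`, holds C5 between O6 and the carbonyl oxygen, and C5-O6 rises to a double bond.

The energies are electronic, in the gas phase; one set of geometries, optimised at B3LYP-D3(BJ)/def2-SVP, serves both levels; each reaction energy is taken between the separate, relaxed molecules of the two sides.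

This step's reaction energy reads 39.3 kcal/mol at B3LYP/def2-SVP and 43.9 kcal/mol at B3LYP-D3(BJ)/def2-SVP: a shift of +4.6 kcal/mol.

Over 111 counted steps of this class, shifts run from +3.9 kcal/mol to +5.1 kcal/mol in eight cases of ten, with a median of +4.6 kcal/mol; this step, one of those counted, lies inside that span.

Given a further step of the class, add 4.6 kcal/mol to its reaction energy at B3LYP/def2-SVP to estimate the one at B3LYP-D3(BJ)/def2-SVP, allowing 0.7 kcal/mol, as far as that span reaches from the median; the margin tells how well the one level can stand in for the other in this class, not how accurate either is.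

Worked on this step, 39.3 kcal/mol plus 4.6 kcal/mol makes 43.9 kcal/mol: the value at B3LYP-D3(BJ)/def2-SVP, to the tenth.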